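On the board we have the reactant side of `C1O[CH2:1][C:2]12[O:6][CH2:3]2>>[O:6]=[CH2:3].C1O[CH:1]=[CH:2]1`. It is a spiro compound: a four-membered cyclic ether and an epoxide share one carbon atom, and nothing else is attached but hydrogens. On the product side stand formaldehyde and an unsaturated four-membered ether. As drawn, C2-H1 forms, while C1-H1, C3-C2 and O6-C2 break. For the far side of the path, the product end of the path is one complex in which the product molecules lie side by side.

Bond by bond, the Wiberg order (IAO basis, at B3LYP-D3(BJ)/def2-SVP) at the reactant end of the path, then at the transition state, then at the product end: C2-H1 0.00, 0.46, 0.95; C1-H1 0.94, 0.40, 0.00; C3-C2 0.99, 0.91, 0.02; O6-C2 0.95, 0.29, 0.01; C2-C1 0.98, 1.16, 1.76; C3-O6 0.94, 1.17, 1.96.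

O6-C2 joins the epoxide oxygen to the spiro carbon, and C3-C2 joins the epoxide methylene group to that same carbon; in the calculation at the transition state O6-C2, which breaks, has gone through 71% of its change in bond order, the most among the bonds that form or break, and C3-C2, which breaks, through 8%, the least.

Atom by atom, the IAO charge, at B3LYP-D3(BJ)/def2-SVP, in e at the reactant end of the path, the transition state, the product end: H1 0.13, 0.19, 0.15; C1 -0.05, 0.13, 0.07; C2 0.19, -0.04, -0.27; C3 -0.07, 0.04, 0.15; O6 -0.39, -0.64, -0.36.

O6 is the epoxide oxygen, bonded in the drawing to the spiro carbon and to the methylene carbon C3, and we see that of the three places it is at the transition state that O6 is most negative: by 0.25 e against the reactant end of the path, by 0.28 e against the product end. C2 is the spiro carbon itself, the atom common to both rings and the one that receives H1; the computed picture is that the two largest shifts toward negative charge among the named atoms on the way to the transition state are O6's and C2's: 0.25 e and 0.23 e. C1 is the ring methylene carbon next to the ether oxygen of the four-membered ring, the carbon that carries H1 at the start, and on the way to the transition state C1 has become more positive by 0.18 e: the largest such shift among the named atoms.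

The Wiberg orders of an atom's own changing bonds, summed at the reactant end of the path, then at the transition state, then at the product end: O6 (O6-C2 and C3-O6): 1.89, 1.46, 1.97, with its lowest value at the transition state; C2 (C2-H1, C3-C2, O6-C2 and C2-C1): 2.92, 2.82, 2.74, with a value at the transition state that is neither its lowest nor its highest by as much as 0.10; C1 (C1-H1 and C2-C1): 1.92, 1.56, 1.76, with its lowest value at the transition state.

Lowest at the transition state, by 0.10 or more against both ends, in 95, neither lowest nor highest by that much in 5, highest in 0: that is how the sum of the orders of an atom's changing bonds stands in every 100 named atoms, in the steps computed for this set as this one was, that have two or more such bonds and are more negative at the transition state than at either end of the path; O6 is among the 95 with the lowest sum at the transition state.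

For the whole step, hydrogen transfer from C1 and release of formaldehyde from the epoxide, the calculation gives a barrier of 76.2 kcal/mol in electronic energy above the minimum at the reactant end of the path at ωB97M-V/def2-TZVP//B3LYP-D3(BJ)/def2-SVP in the gas phase.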